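What could the forecaster see, and what was hidden from it? It saw the two drawn molecules, the ring they close, and the list of bonds that change. It saw no energy, no length and no bond order. To fix the names: partner A is `[CH2:6]=[CH:5][C:2](=[CH2:4])Br`, which bears C2, C4, C5 and C6, and partner B is `C[CH:8]=[O:1]`, which bears O1 and C8. Read off the drawing, C6-C8 forms and C4-O1 forms, and the product `C[C@H:8]1[CH2:6][CH:5]=[C:2](Br)[CH2:4][O:1]1` is a six-membered ring with one oxygen in it. The bromine stands on C2, and the methyl group stands on C8.

From these structures the forecaster reasoned toward a barrier. It thought the two molecules poorly suited to a quick reaction. In the forecaster's view the aldehyde lacked any strong activation, and the forecaster judged that the halogen would do little for the nucleophilic character of the four-carbon unit. With no catalyst at hand, the forecaster expected a climb above that of an all-carbon ring closure of like substitution. On the lengths, the forecaster reasoned that C8 would be the electrophilic atom, so that C6 should engage it before anything else. The carbon-carbon contact was therefore expected to be the tighter of the two. The carbon-oxygen contact was expected to trail and to be the longer one. Weighing the expected climb against the expected shortening of the bonds, the forecaster pictured the saddle point as central.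

What has to be known before any of this can be weighed? The geometry of the saddle point comes before everything else. The reacting atoms there make a ring of six, in the exo arrangement, and the vibrational analysis shows a single imaginary frequency of 559i cm-1. How close have the carbon atoms come? The optimised structure has C6-C8 at 2.10 Å at the transition state. On that distance, the forecast of 2.08 Å for C6-C8 is 0.02 Å shorter than the calculated value and counts as a hit. And the contact to oxygen? In the same structure one finds C4-O1 at 1.99 Å. The forecast of 2.22 Å for C4-O1 is 0.23 Å longer than the calculated value. The guess that the carbon-carbon contact would be shorter than the carbon-oxygen contact does not hold.

A length alone does not tell how much bonding is present, and a definition is needed: by bond order is meant the Wiberg bond order in the IAO basis, by charge the IAO charge, at B3LYP-D3(BJ)/def2-SVP. By that count C6-C8 has made 44% of its change in bond order at the transition state, and C4-O1 has made 38% of its change in bond order. Where does that leave the pair as a whole? The calculation finds that the two forming bonds have made 41% of their change in bond order on average. As to where the saddle point lies along the path, the blind forecast that the transition state would be central holds: the transition state is central.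

How high is the climb? A convention must stand before the number: what follows is electronic energy at ωB97M-V/def2-TZVP on geometries from B3LYP-D3(BJ)/def2-SVP in the gas phase wherever nothing else is named, with each barrier counted from the separated molecules. The two molecules meet a barrier in electronic energy above the separated molecules at ωB97M-V/def2-TZVP//B3LYP-D3(BJ)/def2-SVP in the gas phase that comes to 28.8 kcal/mol. Set against this value, the blind forecast of 31.0 kcal/mol for the barrier in electronic energy above the separated molecules at ωB97M-V/def2-TZVP//B3LYP-D3(BJ)/def2-SVP in the gas phase lies 2.2 kcal/mol over the calculated value.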